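The bonds to be made and broken carry the atom labels of the reaction as drawn: `C=CC[N+:3](=[CH2:8])[O-:9].CC(=O)O[CH:6]=[CH2:4]>>C=CC[N:3]1[CH2:8][C@@H:6](OC(C)=O)[CH2:4][O:9]1`. The step drawn here, read from left to right, is a 1,3-dipolar cycloaddition of a nitrone to an alkene. The two bonds that form are C8-C6 and O9-C4; as drawn, no bond between labelled atoms breaks outright. C8-N3 drops to a single bond, and C6-C4 drops to a single bond. N3-O9 is drawn as a single bond on both sides of the arrow. The nitrone `C=CC[N+:3](=[CH2:8])[O-:9]` has its three reacting atoms in a row, C8, N3 and O9: C8 is a methylene end doubly bonded to N3, and O9 is singly bonded to N3. N3 carries a formal positive charge and O9 a formal negative charge. N3 also bears an allyl group, whose terminal double bond lies outside the labelled atoms and stands unchanged in the product. C8 bears two hydrogens and no other substituent. The alkene `[CH2:4]=[CH:6]OC(C)=O` is vinyl acetate, and its double bond joins C6 to C4. C6 bears one hydrogen and the oxygen of the acetate group; C4 is a methylene end with two hydrogens. The carbon end of the nitrone joins the acetate-bearing carbon of the alkene, and the oxygen end of the nitrone joins its methylene end. The product `C=CC[N:3]1[CH2:8][C@@H:6](OC(C)=O)[CH2:4][O:9]1` holds a new five-membered ring of N3, C8, C6, C4 and O9, with N3 and O9 adjacent. Its formal charges are gone: N3 is neutral and keeps the allyl group, and C6 is a ring carbon that keeps the acetate group and is drawn as a stereocentre of one defined configuration. Gas phase, electronic energies, barriers from the separated molecules; the geometries come from B3LYP-D3(BJ)/def2-SVP. The transition state computed for this step is the exo one. +4.6 kcal/mol: by so much this step's barrier moves from B3LYP-D3(BJ)/def2-SVP, 8.4 kcal/mol, to B3LYP-D3(BJ)/def2-TZVP, 13.0 kcal/mol. Over 299 steps of the class, computed alike, that change has a median of +5.5 kcal/mol; its middle eight tenths run from +4.3 kcal/mol to +6.6 kcal/mol: this step lies inside that span. What to allow for on a next step of this class computed alike: 1.2 kcal/mol around the barrier at B3LYP-D3(BJ)/def2-SVP with the class's median added, as in eight of ten or more of these steps. Held against this step: the sum, 13.9 kcal/mol, lies 0.9 kcal/mol from the barrier at B3LYP-D3(BJ)/def2-TZVP, 13.0 kcal/mol: inside the allowance.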